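On seeing the two structures, the forecaster thought of a cycloaddition in which a three-atom unit adds across a carbon-carbon double bond and closes a ring in one go. The drawn structures set the frame for that thought. Partner A is `[CH:2]#[N+:3][O-:1]`, which bears O1, C2 and N3, and partner B is `[CH2:9]=[CH:8]SC`, which bears C8 and C9. In the product `CS[C@@H:8]1[CH2:9][CH:2]=[N:3][O:1]1` the ring has five members. The methylthio group stands on C8, and C9 is the methylene end of the alkene. Two bonds form, C2-C9 and O1-C8.

The forecaster reasoned that the methylthio group would push electron density toward the methylene end of the alkene. It reasoned that the carbon end of the three-atom unit should be the more electrophilic one, so that this pair of carbons should bond ahead of the oxygen contact. The forecaster argued that carbon-oxygen contacts would in general be the longer ones at the saddle point of such an addition, and it expected the same here. On the barrier, the forecaster reasoned that the linear unit would need only a slight bend and that the alkene would stay close to planar. It thought that the sulfur substituent should bring the barrier a little under that of an unsubstituted alkene. Both new contacts were expected to stand well away from their final lengths, with the two molecules only mildly distorted. The forecaster concluded that the saddle point would come early on the way to the ring.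

The calculation can now be followed item by item, beginning with the geometry. At the saddle point the reacting atoms form a ring of five atoms, and the path has a single stage. For the carbon-carbon contact the optimised structure has C2-C9 at 2.16 Å at the transition state, to be set beside C2-C9 at 1.51 Å at the product end of the path. On this distance, the blind forecast of 2.20 Å for C2-C9 at the transition state is 0.04 Å longer than the calculated value and counts as a hit. The oxygen contact is the next question: the same structure shows O1-C8 at 2.61 Å, and the ring, once closed, has O1-C8 at 1.44 Å at the product end of the path. The blind forecast of 2.45 Å for O1-C8 at the transition state is 0.16 Å shorter than the calculated value.

How far the bonding itself has come is a separate matter from the distances, and it needs a convention: bond orders are Wiberg bond orders in the IAO basis and charges are IAO charges, at B3LYP-D3(BJ)/def2-SVP. By that count, the bond order of O1-C8 at the transition state, 0.16, is smaller than that of C2-C9, 0.32. Expressed as progress, C2-C9 has covered 32% of the way to its product bond order at the transition state, while O1-C8 has covered 17% of the way to its product bond order. The bonds inside the two molecules can be read the same way: partner A shows a bond order of 2.15 for C2-N3 and a bond order of 1.41 for N3-O1, and partner B shows a bond order of 1.62 for C9-C8. As to the flow of charge between them, partner A has taken up 0.09 e of charge at the transition state. For the two new bonds as a pair, the two forming bonds have made 24% of their change in bond order on average at the transition state. Regarding the position of the saddle point along the path, the blind forecast that the transition state would be early holds: the saddle point is early.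

The energies remain, and they too need their convention: the level is ωB97M-V/def2-TZVP//B3LYP-D3(BJ)/def2-SVP in the gas phase and the energies are given in enthalpy, unless something else is named; a barrier is counted from the separated molecules. The closure of the ring comes with a reaction energy of -47.0 kcal/mol in enthalpy between the separate, relaxed molecules of the two sides at ωB97M-V/def2-TZVP//B3LYP-D3(BJ)/def2-SVP in the gas phase. For the climb to the saddle point the calculation gives a barrier in enthalpy above the separated molecules at ωB97M-V/def2-TZVP//B3LYP-D3(BJ)/def2-SVP in the gas phase that comes to 12.6 kcal/mol. Against this value, the blind forecast of 10.5 kcal/mol for the barrier in enthalpy above the separated molecules at ωB97M-V/def2-TZVP//B3LYP-D3(BJ)/def2-SVP in the gas phase lies 2.1 kcal/mol under the calculated value.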